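In `O=[C:9]=[CH:8]Cl.C1COC(C[CH:7]=[O:6])O1>>O=[C:9]1[C@H:8](Cl)[C@H:7](CC2OCCO2)[O:6]1` the bonds that have to be made are C8-C7 and C9-O6, and none has to be broken outright. As drawn, from left to right, this step is a [2+2] cycloaddition of a ketene with a carbonyl compound to a beta-lactone. The left side holds two molecules. The first, `O=[C:9]=[CH:8]Cl`, is chloroketene: C9 is doubly bonded to a terminal oxygen and to C8, and C8 carries one hydrogen and one chlorine. The second, `[O:6]=[CH:7]CC1OCCO1`, is an aldehyde: C7 carries the doubly bonded O6, one hydrogen and a methylene group. That methylene group ends at the carbon between the two oxygens of a five-membered dioxolane ring. The right side holds one molecule, `O=[C:9]1[O:6][C@@H:7](CC2OCCO2)[C@H:8]1Cl`, with a four-membered ring. Its ring atoms are C9, C8, C7 and O6. C8-C9 drops to a single bond. C7-O6 drops to a single bond. The new bond C8-C7 joins the ketene carbon C8 to the aldehyde carbon C7, and the new bond C9-O6 closes the ring through the aldehyde oxygen. In the product, C9 is the carbonyl carbon of the lactone. C8 bears the chlorine and a hydrogen, C7 bears a hydrogen and the methylene group, and both are drawn as stereocentres of defined configuration. By reaction energy is meant the difference between the separate, relaxed molecules of the two sides; electronic energies in the gas phase are used throughout; only the level of the energy changes: the geometries are those of B3LYP-D3(BJ)/def2-SVP. At M06-2X/def2-TZVP this step's reaction energy is -37.1 kcal/mol; at ωB97M-V/def2-TZVP it is -38.4 kcal/mol; that is a shift of -1.3 kcal/mol. Within the class, over 383 counted steps, the shift has its median at -1.7 kcal/mol; -2.2 kcal/mol to -1.2 kcal/mol holds eight of ten; this step is among those counted and lies inside that span. On a further step of the class, its reaction energy at M06-2X/def2-TZVP less 1.7 kcal/mol stands for the one at ωB97M-V/def2-TZVP, allowing 0.5 kcal/mol, as far as that span reaches from the median; that margin is on the change of level alone. For this step the rule yields -37.1 kcal/mol less 1.7 kcal/mol, that is -38.8 kcal/mol, against -38.4 kcal/mol at ωB97M-V/def2-TZVP; 0.4 kcal/mol apart, inside the margin.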